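Two molecules meet here, drawn as `Clc1ccc([N:3]=[N+:7]=[N-:2])cc1` and `Cl[C:4]#[CH:6]`. In the azide chain, N3 carries the para-chlorophenyl ring, N7 stands in the middle with the formal positive charge, and N2 is the terminal nitrogen, with the formal negative charge and no substituent. In the alkyne, C4 carries the chlorine and C6 carries a hydrogen, with a triple bond between them.

Which carbon meets which nitrogen? Each end of the azide must find one end of the alkyne, and that leaves two ways to close the ring. On the path named substituted carbon at substituted nitrogen, N3-C4 and N2-C6 form, and the chlorine ends up on the ring carbon joined to the aryl-bearing nitrogen, in `Clc1ccc(-[n:3]2[n:7][n:2][cH:6][c:4]2Cl)cc1`. On the path named substituted carbon at terminal nitrogen, N3-C6 and N2-C4 form, and the chlorine ends up on the ring carbon joined to N2, in `Clc1ccc(-n2cc(Cl)nn2)cc1`. Either way two bonds form, and the product holds a five-membered ring of three nitrogens and two carbons.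

What would the structures alone lead one to expect? The forecaster mistook the terminal N2 for the most nucleophilic site of the azide, which is in fact the substituted nitrogen, N3. It reasoned that the aryl ring would pull on N3, and wrongly concluded that this would leave that nitrogen the weaker one. It thought that chlorine would make C4 the more electrophilic carbon. The forecaster expected that N2 would pair with C4 and that N3 would pair with C6. The forecaster expected that the substituted carbon at terminal nitrogen path would have the lower barrier. It guessed a size for the gap between the two barriers as well.

Unless the sentence names something else, read every energy as electronic energy at ωB97M-V/def2-TZVP on geometries from B3LYP-D3(BJ)/def2-SVP in the gas phase and every barrier as measured from the separated molecules. The blind forecast that the substituted carbon at terminal nitrogen path would have the lower barrier does not hold: the barrier in electronic energy above the separated molecules at ωB97M-V/def2-TZVP//B3LYP-D3(BJ)/def2-SVP in the gas phase on the substituted carbon at substituted nitrogen path, 20.2 kcal/mol, is lower than that on the substituted carbon at terminal nitrogen path, 21.4 kcal/mol. On the size of the difference, the blind forecast of 1.5 kcal/mol for the gap by which the substituted carbon at terminal nitrogen path would lie below the other, both barriers taken in electronic energy above the separated molecules at ωB97M-V/def2-TZVP//B3LYP-D3(BJ)/def2-SVP in the gas phase, came out 2.7 kcal/mol too large.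

What do the two transition states look like? Throughout, by bond order is meant the Wiberg bond order in the IAO basis, at B3LYP-D3(BJ)/def2-SVP. On the substituted carbon at substituted nitrogen path, the reacting atoms form a ring of five atoms at the transition state. N3-C4 has covered 20% of the way to its product bond order at the transition state of the substituted carbon at substituted nitrogen path, and N2-C6 has covered 23% of the way to its product bond order. On average the two forming bonds stand at 21% of their change in bond order. This saddle point shows a synchronicity of 0.93 at the transition state of the substituted carbon at substituted nitrogen path. N2-C6 and N3-C4 are about equally far along at the transition state of the substituted carbon at substituted nitrogen path.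

Turning to the other path, N3-C6 has covered 22% of the way to its product bond order at the transition state of the substituted carbon at terminal nitrogen path, and N2-C4 has covered 21% of the way to its product bond order. On average the two forming bonds stand at 22% of their change in bond order. This saddle point shows a synchronicity of 0.99 at the transition state of the substituted carbon at terminal nitrogen path. At the transition state of the substituted carbon at terminal nitrogen path, N3-C6 and N2-C4 are about equally far along.

Between the two saddle points, the barrier in electronic energy above the separated molecules at ωB97M-V/def2-TZVP//B3LYP-D3(BJ)/def2-SVP in the gas phase of the substituted carbon at terminal nitrogen path lies 1.2 kcal/mol above that of the substituted carbon at substituted nitrogen path, and the substituted carbon at substituted nitrogen path is favoured over the substituted carbon at terminal nitrogen path, of the paths computed.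

Where on the path do the two transition states stand? The transition state is early in both paths, and the mean share of their change in bond order that the two forming bonds have made at the transition state of the substituted carbon at substituted nitrogen path, 21%, and that at the transition state of the substituted carbon at terminal nitrogen path, 22%, are about the same.

How evenly do the two forming bonds progress on each path? The synchronicity at the transition state of the substituted carbon at terminal nitrogen path, 0.99, is larger than that at the transition state of the substituted carbon at substituted nitrogen path, 0.93.

What of the two products? The reaction energy in electronic energy between the separate, relaxed molecules of the two sides at ωB97M-V/def2-TZVP//B3LYP-D3(BJ)/def2-SVP in the gas phase on the substituted carbon at substituted nitrogen path, -73.7 kcal/mol, is higher than that on the substituted carbon at terminal nitrogen path, -75.8 kcal/mol.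

And on the geometries' own level of theory? The barrier in electronic energy above the separated molecules at B3LYP-D3(BJ)/def2-SVP in the gas phase on the substituted carbon at terminal nitrogen path, 16.2 kcal/mol, is higher than that on the substituted carbon at substituted nitrogen path, 14.1 kcal/mol.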